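Notes to self on this step, as drawn: `COC(=O)[CH:1]=[N+:4]=[N-:9].C[C:8]#[C:7]C1CCC1>>COC(=O)[C@@H:1]1[N:4]=[N:9][C:7](C2CCC2)=[C:8]1C`.

The forecaster judged at first sight that this alkyne would be a poor partner. It reasoned that an internal triple bond with a methyl group on C8 and a cyclobutyl group on C7 would bring only weak donors.

The step drawn here, read from left to right, is a 1,3-dipolar cycloaddition of a diazo compound to an alkyne. Partner A is `COC(=O)[CH:1]=[N+:4]=[N-:9]`, which bears C1, N4 and N9, and partner B is `C[C:8]#[C:7]C1CCC1`, which bears C7 and C8.

Reading the structures: C1 carries the ester group and one hydrogen, and the chain runs C1, N4, N9. C7 and C8 are the two carbons of the triple bond. Two bonds form, C1-C8 and N9-C7, and the drawn product is a five-membered ring of C1, N4, N9, C7 and C8. C1-N4 drops to a single bond, and C7-C8 drops to a double bond. In the product the cyclobutyl group stands on C7 next to N9, and the methyl group stands on C8 next to C1.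

The forecaster thought that such substituents would do little for the frontier-orbital gap, which should push the barrier up. It reasoned that counting from the complex would add the cost of organising the two partners. The forecaster reasoned that C1 would be the nucleophilic carbon end of the dipole and that N9 would be the electrophilic end. It expected the ester group to withdraw from C1. The forecaster concluded that the C1-C8 distance at the transition state should be clearly shorter than the N9-C7 distance. The forecaster pictured the saddle point at moderate separation. It expected a central transition state, with the forming bonds roughly midway between the separated and closed extremes.

Now the saddle point itself. The optimised structure has a single imaginary frequency of 457i cm-1, and the path runs in one stage.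

Start with the carbon-carbon contact, where the structure shows a C1-C8 distance of 2.26 Å at the transition state. The forecast of 2.25 Å for C1-C8 turned out 0.01 Å too short, which counts as a hit. The same pair of atoms ends at a C1-C8 distance of 1.50 Å at the product end of the path.

Next comes the contact between nitrogen and carbon, with an N9-C7 distance of 2.22 Å at the transition state. The forecast of 2.45 Å for N9-C7 turned out 0.23 Å too long. The closed ring has an N9-C7 distance of 1.43 Å at the product end of the path.

The bond orders are of Wiberg's kind, in the IAO basis, at B3LYP-D3(BJ)/def2-SVP. How far have the bonds come at the saddle point? The old bonds of the two molecules stand at a bond order of 1.24 for C1-N4 at the transition state, a bond order of 2.44 for C8-C7 and a bond order of 2.29 for N4-N9. For the two new contacts, the bond order of C1-C8 at the transition state, 0.30, and that of N9-C7, 0.30, are about the same. C1-C8 has covered 30% of the way to its product bond order at the transition state, and N9-C7 has covered 27% of the way to its product bond order. On average the two forming bonds stand at 28% of their change in bond order. The blind forecast that the transition state would be central does not hold: the saddle point is early.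

Turning to energy, what follows is free energy (low modes after Grimme, 1 atm) at ωB97M-V/def2-TZVP on geometries from B3LYP-D3(BJ)/def2-SVP in the gas phase, with each barrier counted from the complex of the two partners, wherever nothing else is named. What does it cost to bend the two molecules into shape? The electronic distortion energy of partner B at B3LYP-D3(BJ)/def2-SVP in the gas phase, 12.0 kcal/mol, is smaller than that of partner A, 22.5 kcal/mol. The two distorted partners then meet with an electronic interaction energy of -18.0 kcal/mol between the two distorted partners at the transition state at B3LYP-D3(BJ)/def2-SVP in the gas phase. For the frontier orbitals, the gap from the HOMO of partner A to the LUMO of partner B at B3LYP-D3(BJ)/def2-SVP, 8.0 eV, is larger than the gap from the HOMO of partner B to the LUMO of partner A at B3LYP-D3(BJ)/def2-SVP, 4.7 eV. At the end of the path comes a reaction energy of -36.1 kcal/mol between the minima at the two ends of the path, in free energy (low modes after Grimme, 1 atm) at ωB97M-V/def2-TZVP//B3LYP-D3(BJ)/def2-SVP in the gas phase.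

That leaves the height of the climb. A first figure is a barrier that comes to 26.6 kcal/mol above the complex of the two partners, in free energy (low modes after Grimme, 1 atm) at B3LYP-D3(BJ)/def2-SVP in the gas phase. The figure these notes carry forward is a barrier that comes to 28.1 kcal/mol above the complex of the two partners, in free energy (low modes after Grimme, 1 atm) at ωB97M-V/def2-TZVP//B3LYP-D3(BJ)/def2-SVP in the gas phase. The blind forecast of 30.0 kcal/mol for the barrier in free energy (low modes after Grimme, 1 atm) above the complex of the two partners at ωB97M-V/def2-TZVP//B3LYP-D3(BJ)/def2-SVP in the gas phase turned out 1.9 kcal/mol too high, which counts as a hit.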